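`C[C:7](/[CH:8]=[CH:1]/N)=[CH:6]\N`

Notes to self on the ring closure. One bond has to be made: C6-C1 forms, joining the two ends of the four-carbon chain C6, C7, C8, C1. No bond is broken outright. Alongside the closure, C7-C6 drops to a single bond, C8-C1 drops to a single bond, and C7-C8 rises to a double bond. Written out with labels, the step is `C[C:7](/[CH:8]=[CH:1]/N)=[CH:6]\N>>C[C:7]1=[CH:8][C@H:1](N)[C@H:6]1N`.

What the drawing tells me: the open chain `C[C:7](/[CH:8]=[CH:1]/N)=[CH:6]\N` carries an amino group on C1 and another on C6, and a methyl group on C7. In `C[C:7]1=[CH:8][C@H:1](N)[C@H:6]1N` both amino carbons have become stereocentres next to each other in the ring, and the methyl group stands on the remaining double bond. At the saddle point the reacting atoms form a ring of four atoms, namely C6, C7, C8 and C1.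

The saddle point and the minima on both sides of it were optimised at B3LYP-D3(BJ)/def2-SVP. Every other level named below is a single point on those geometries.

Questions I want answered here. How high is the climb at the geometry's own level? What do the other three levels give for the same climb? What does each give for the energy of the step? How far does the barrier move when I leave the geometry's own level?

Convention before any energy: barriers are counted from the minimum at the reactant end of the path; unless something else is named they are given in electronic energy, in the gas phase, at B3LYP-D3(BJ)/def2-SVP.

For the climb, the calculation gives a barrier of 33.7 kcal/mol in electronic energy above the minimum at the reactant end of the path at B3LYP-D3(BJ)/def2-SVP in the gas phase. Leaving out the dispersion term, the calculation gives a barrier of 34.0 kcal/mol in electronic energy above the minimum at the reactant end of the path at B3LYP/def2-SVP//B3LYP-D3(BJ)/def2-SVP in the gas phase. Next in line, the calculation gives a barrier of 34.4 kcal/mol in electronic energy above the minimum at the reactant end of the path at M06-2X/def2-TZVP//B3LYP-D3(BJ)/def2-SVP in the gas phase. The fourth level yields a barrier of 33.1 kcal/mol in electronic energy above the minimum at the reactant end of the path at ωB97M-V/def2-TZVP//B3LYP-D3(BJ)/def2-SVP in the gas phase.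

Now the energy of the step, same order of levels. The calculation gives a reaction energy in electronic energy between the minima at the two ends of the path at B3LYP-D3(BJ)/def2-SVP in the gas phase that comes to 16.9 kcal/mol. Then comes a reaction energy in electronic energy between the minima at the two ends of the path at B3LYP/def2-SVP//B3LYP-D3(BJ)/def2-SVP in the gas phase that comes to 17.3 kcal/mol. The third level yields a reaction energy in electronic energy between the minima at the two ends of the path at M06-2X/def2-TZVP//B3LYP-D3(BJ)/def2-SVP in the gas phase that comes to 13.8 kcal/mol. The fourth yields a reaction energy in electronic energy between the minima at the two ends of the path at ωB97M-V/def2-TZVP//B3LYP-D3(BJ)/def2-SVP in the gas phase that comes to 11.4 kcal/mol.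

Now the shifts of the barrier against the geometry's own level. On the dispersion term, the calculation finds that at B3LYP-D3(BJ)/def2-SVP, in electronic energy, the D3(BJ) dispersion term moves the barrier, counted from the minimum at the reactant end of the path, by 0.3 kcal/mol, which counts as about the same. As for the change of level, going from B3LYP-D3(BJ)/def2-SVP to M06-2X/def2-TZVP//B3LYP-D3(BJ)/def2-SVP, in electronic energy in the gas phase, moves the barrier, counted from the minimum at the reactant end of the path, by 0.7 kcal/mol, which counts as about the same. Finally, going from B3LYP-D3(BJ)/def2-SVP to ωB97M-V/def2-TZVP//B3LYP-D3(BJ)/def2-SVP, in electronic energy in the gas phase, moves the barrier, counted from the minimum at the reactant end of the path, by 0.6 kcal/mol, which counts as about the same.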